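How high a barrier separates the two structures below, and what do the changing bonds look like at its top? The step as drawn is `C1OC(=O)[C@](O)(CC)c2c1c(=O)n1Cc3c4CCCc5c4c([cH:9][c:6](c5)[O:2][C:1](C)(C)[CH:7]=[CH2:8])nc3-c1c2>>C1c2c3c4c([C@H:9]([CH2:8][CH:7]=[C:1](C)C)[C:6](=[O:2])C=C4CCC3)nc2-c2cc3c(COC(=O)[C@@]3(CC)O)c(n21)=O`. The change drawn is a Claisen shift of an allyl aryl ether.

The labels can be read off directly. In the reactant, O2 links the ring carbon C6 to C1, a tertiary carbon that carries two methyl groups and a vinyl group made up of C7 and C8. C9 is the ring carbon next to C6. It bears a hydrogen, and its other ring neighbour is the carbon bonded to the ring nitrogen. In the product, C6 is a carbonyl carbon and C9 is a saturated ring carbon, a new stereocentre as drawn, which keeps its hydrogen and carries C8 as a new substituent. The two methyl groups remain on C1, and the rest of the polycyclic frame, with its stereocentre bearing the hydroxyl and ethyl groups, is drawn alike on both sides.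

Two bonds are at stake: C8-C9 forms and C1-O2 breaks. Beside these, C6-C9 falls to a single bond and O2-C6 becomes double within the ring portion, while C7-C1 turns into a double bond and C8-C7 turns into a single bond in the chain.

What are the lengths of the two drawn bonds at the transition state? For reference, the calculation places C1-O2 at 1.46 Å at the path's start and C8-C9 at 1.56 Å in the path's last minimum. The saddle point itself has 2.21 Å for C8-C9 and 2.06 Å for C1-O2 at the saddle point.

How much bonding does each changing bond carry in that one structure? Here, GFN2-xTB yielded the bond orders, of Wiberg's kind. The saddle point has a C8-C9 bond order of 0.32 at the transition state and a C1-O2 bond order of 0.30. On the ring side, the computed structure has a C6-C9 bond order of 1.25 and an O2-C6 bond order of 1.42. In the chain, it has a C7-C1 bond order of 1.36 and a C8-C7 bond order of 1.52.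

That leaves the energies, for which one convention applies: barriers start from the path's first minimum, in gas-phase electronic energy, if nothing else is said. OrbMol v2 (a neural network potential) provided coordinates and energies. For this step, the calculation arrives at a barrier that comes to 28.5 kcal/mol. And where does the step finish? The two structures drawn at the outset of this discussion differ by a -3.5 kcal/mol reaction energy from one end of the path to the other. A single initial conformer underlies the barrier. The potential imitates ωB97M-V with def2-TZVPD. A shift fitted to DFT on like steps lowered the energy of the saddle point by three tenths of a kcal/mol.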